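`C/[CH:2]=[CH:4]\[CH:7]=[CH2:5].c1coc([CH:1]=[O:6])n1`

Notes to self on what "the barrier" means for this step. On the left, a methyl group sits on C2, and C2 is double-bonded to C4. C4 links to C7, which is double-bonded to the methylene end C5. The aldehyde carbon C1 sits directly on the oxazole ring, at the ring carbon between oxygen and nitrogen, and it carries the carbonyl oxygen O6. As drawn: `C/[CH:2]=[CH:4]\[CH:7]=[CH2:5].c1coc([CH:1]=[O:6])n1>>C[C@@H:2]1[CH:4]=[CH:7][CH2:5][O:6][C@H:1]1c1ncco1`. Two bonds form, C2-C1 and C5-O6, and these close a six-membered ring containing the ring oxygen O6. C1-O6 drops to a single bond, C4-C7 rises to a double bond, and C2-C4 and C7-C5 drop to single bonds. The transition state is endo.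

As drawn, from left to right, this step is a hetero-Diels-Alder reaction of a diene with a heterodienophile.

From the structures, one would expect the oxazole ring to lower the empty orbital of the carbonyl and help C2 attack C1. The forecaster reasoned that the methyl on C2 should raise the filled orbital of the diene. The forecaster argued that the geometry at the methyl end would be a penalty in the shape needed for ring closure. The forecaster assumed that C5-O6 would be the weak one of the new bonds. For the whole step, the forecaster reasoned that giving up the strong carbon-oxygen double bond would cost energy. It thought that the conjugation of the ring with the carbonyl would be lost as well, and it expected some eclipsing in the new ring.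

Now the count. What follows is electronic energy at ωB97M-V/def2-TZVP on geometries from B3LYP-D3(BJ)/def2-SVP in the gas phase, with each barrier counted from the separated molecules, wherever nothing else is named. The calculation puts the climb at a 26.3 kcal/mol barrier at ωB97M-V/def2-TZVP//B3LYP-D3(BJ)/def2-SVP in the gas phase, in electronic energy, above the separated molecules. The blind forecast of 24.0 kcal/mol for the barrier in electronic energy above the separated molecules at ωB97M-V/def2-TZVP//B3LYP-D3(BJ)/def2-SVP in the gas phase turned out 2.3 kcal/mol too low.

The two partners also form a complex, and that minimum is a second place to start. The same saddle point then stands at a 29.5 kcal/mol barrier at ωB97M-V/def2-TZVP//B3LYP-D3(BJ)/def2-SVP in the gas phase, in electronic energy, above the complex of the two partners. The gap between the two zeros comes next. Counted from the complex of the two partners the barrier in electronic energy at B3LYP-D3(BJ)/def2-SVP in the gas phase is 4.9 kcal/mol higher than counted from the separated molecules. One caution: in a basis of this size each partner borrows the other's basis functions once the two are close, which lowers the complex and the transition state by a few kcal/mol against the separated molecules (basis-set superposition).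

Now keep the structures and change the method. One set of structures, the saddle point and the minima on both sides as optimised at B3LYP-D3(BJ)/def2-SVP, gives a barrier in electronic energy above the separated molecules in the gas phase of 21.7 kcal/mol at B3LYP-D3(BJ)/def2-SVP, 21.2 kcal/mol at B3LYP-D3(BJ)/6-31G(d), 24.4 kcal/mol at M06-2X/6-311+G(d,p) and 26.3 kcal/mol at ωB97M-V/def2-TZVP. Two of these changes get a line of their own. In electronic energy in the gas phase, the change from B3LYP-D3(BJ)/def2-SVP to B3LYP-D3(BJ)/6-31G(d)//B3LYP-D3(BJ)/def2-SVP moves the barrier, counted from the separated molecules, by 0.5 kcal/mol: the two values count as about the same. In electronic energy in the gas phase, the change from B3LYP-D3(BJ)/def2-SVP to M06-2X/6-311+G(d,p)//B3LYP-D3(BJ)/def2-SVP raises the barrier, counted from the separated molecules, by 2.7 kcal/mol.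

Where does the step lead? The optimised path ends with a reaction energy of -20.2 kcal/mol at B3LYP-D3(BJ)/def2-SVP in the gas phase, in electronic energy, between the minima at the two ends of the path. The same path carries a reaction energy of -24.6 kcal/mol at ωB97M-V/def2-TZVP//B3LYP-D3(BJ)/def2-SVP in the gas phase, in electronic energy, between the minima at the two ends of the path. The two sides show a reaction energy of -27.9 kcal/mol at ωB97M-V/def2-TZVP//B3LYP-D3(BJ)/def2-SVP in the gas phase, in electronic energy, between the separate, relaxed molecules of the two sides. The blind forecast of -18.0 kcal/mol for the reaction energy in electronic energy between the separate, relaxed molecules of the two sides at ωB97M-V/def2-TZVP//B3LYP-D3(BJ)/def2-SVP in the gas phase turned out 9.9 kcal/mol too high.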